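The ring in which the bonds change has five atoms, and the drawn reaction shows which they are: `N#C[C:3]#[N+:4][O-:1].COC[CH:8]=[S:5]>>COC[C@@H:8]1[O:1][N:4]=[C:3](C#N)[S:5]1`. C3, N4 and O1 belong to one partner, S5 and C8 to the other. Two bonds form, C3-S5 and O1-C8, and they close the ring of the product. S5-C8 drops to a single bond. C3-N4 drops from a triple to a double bond. The step drawn here, read from left to right, is a 1,3-dipolar cycloaddition of a nitrile oxide to a thiocarbonyl group.

The barrier of this step can be quoted as several numbers, all of them correct. How high is it in the plainest count? What becomes of it in each further kind of energy? And from which starting point is it counted?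

The plainest count needs a convention: unless the sentence names something else, read every energy as electronic energy at ωB97M-V/def2-TZVP on geometries from B3LYP-D3(BJ)/def2-SVP in the gas phase and every barrier as measured from the separated molecules. The step then faces a 5.9 kcal/mol barrier at ωB97M-V/def2-TZVP//B3LYP-D3(BJ)/def2-SVP in the gas phase, in electronic energy, above the separated molecules.

What does the zero-point energy of the vibrations do to that figure? With it included, the step faces a 5.8 kcal/mol barrier at ωB97M-V/def2-TZVP//B3LYP-D3(BJ)/def2-SVP in the gas phase, in electronic energy with zero-point energy, above the separated molecules.

And what of the enthalpy? Here the step shows a 5.5 kcal/mol barrier at ωB97M-V/def2-TZVP//B3LYP-D3(BJ)/def2-SVP in the gas phase, in enthalpy, above the separated molecules.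

Where does free energy place the saddle point? The harmonic treatment gives a 16.3 kcal/mol barrier at ωB97M-V/def2-TZVP//B3LYP-D3(BJ)/def2-SVP in the gas phase, in free energy (harmonic, 1 atm), above the separated molecules. Seen as a shift between the two kinds of energy, the barrier, counted from the separated molecules, rises by 10.4 kcal/mol when free energy (harmonic, 1 atm) takes the place of electronic energy at B3LYP-D3(BJ)/def2-SVP in the gas phase.

How are the soft vibrations to be handled? The treatment of low modes after Grimme gives each vibration an entropy between that of a harmonic oscillator and that of a free rotor, closer to the rotor the softer the vibration, while zero-point energy and enthalpy stay harmonic. Treated this way, the step has a 17.2 kcal/mol barrier at ωB97M-V/def2-TZVP//B3LYP-D3(BJ)/def2-SVP in the gas phase, in free energy (low modes after Grimme, 1 atm), above the separated molecules.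

What does a change of standard state do to these two free energies? The harmonic treatment now gives a 14.5 kcal/mol barrier at ωB97M-V/def2-TZVP//B3LYP-D3(BJ)/def2-SVP in the gas phase, in free energy (harmonic, 1 M), above the separated molecules. The treatment after Grimme gives a 15.3 kcal/mol barrier at ωB97M-V/def2-TZVP//B3LYP-D3(BJ)/def2-SVP in the gas phase, in free energy (low modes after Grimme, 1 M), above the separated molecules.

So much for the kinds of energy. From where is the count to start? Two partners offer two starting points: the separated molecules, and the complex that they form. Counted from the complex of the two partners the barrier in electronic energy at B3LYP-D3(BJ)/def2-SVP in the gas phase is 5.1 kcal/mol higher than counted from the separated molecules. Keep basis-set superposition in mind: with a double-zeta basis, partners that sit close use each other's basis functions, so the complex and the saddle point both come out a few kcal/mol too low relative to the separated molecules.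

Which barriers belong to the complex as the starting point? Its count opens with the bare electronic energy of the saddle point. The step has a 9.1 kcal/mol barrier at ωB97M-V/def2-TZVP//B3LYP-D3(BJ)/def2-SVP in the gas phase, in electronic energy, above the complex of the two partners. In harmonic free energy, the same start gives an 11.3 kcal/mol barrier at ωB97M-V/def2-TZVP//B3LYP-D3(BJ)/def2-SVP in the gas phase, in free energy (harmonic, 1 atm), above the complex of the two partners. With the low modes after Grimme, it gives a 10.1 kcal/mol barrier at ωB97M-V/def2-TZVP//B3LYP-D3(BJ)/def2-SVP in the gas phase, in free energy (low modes after Grimme, 1 atm), above the complex of the two partners.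

Where does the step lead? The path ends with a reaction energy of -46.5 kcal/mol at ωB97M-V/def2-TZVP//B3LYP-D3(BJ)/def2-SVP in the gas phase, in electronic energy, between the minima at the two ends of the path. It also shows a reaction energy of -34.6 kcal/mol at B3LYP-D3(BJ)/def2-SVP in the gas phase, in electronic energy, between the minima at the two ends of the path.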